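Notes to self on `C1[N:9]=[N:4]1.C[OH:8]>>C[O:8][N:4]1C[NH:9]1`. Reading the drawings first. The first reactant `C1[N:9]=[N:4]1` is a ring of three atoms: one methylene carbon and two nitrogens, N9 and N4, joined by a double bond. Neither nitrogen carries any substituent other than its ring neighbours. The partner `C[OH:8]` has a methyl group on O8, and O8 carries H8. In `C[O:8][N:4]1C[NH:9]1` the methoxy group sits on N4 and the former H8 sits on N9, while the small ring is still there. Bookkeeping: N4-O8 forms, N9-H8 forms, O8-H8 breaks, and N9-N4 drops to a single bond. The reacting atoms N9, N4, O8 and H8 close a ring of four atoms at the saddle point.

What would one expect from the drawings alone? The forecaster reasoned that the alcohol is both a weak nucleophile and a weak acid, so that proton shift and oxygen attack would have to be coupled in one awkward cyclic arrangement. It reasoned that the hydrogen would have to travel a bent route while the oxygen lone pair would meet the lone pair on the nitrogen, and it expected a costly climb for that. On sequence, the forecaster thought that oxygen attack on N4 should come first, since this would build negative charge on N9 and only then should N9 be basic enough to take the proton. The forecaster pictured a saddle point advanced along the nitrogen-oxygen coordinate with the hydrogen about midway, and it expected a late transition state. It also expected the remaining changes to finish in one continuous motion, so that the path would run in one stage.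

Conventions before any number: unless something else is named, an energy here is an electronic energy at B3LYP-D3(BJ)/def2-SVP in the gas phase, and a barrier is counted from the complex of the two partners; and by bond order is meant the Wiberg bond order in the IAO basis.

Now walk the path from the reactant end. The place to look is H8 between O8 and N9, with the N4 to O8 distance alongside. 24% into the stretch of the path in which the bonds change, the electronic energy at B3LYP-D3(BJ)/def2-SVP in the gas phase stands at 56.6 kcal/mol above the complex of the two partners; N9-H8 is 1.21 Å long (bond order 0.51), N4-O8 is 2.09 Å long (0.40), O8-H8 is 1.36 Å long (0.37).

Where is the top? The transition state lies at 29% of the stretch of the path in which the bonds change. The climb comes out as a 57.8 kcal/mol barrier in electronic energy above the complex of the two partners at B3LYP-D3(BJ)/def2-SVP in the gas phase. A single-point check on the same geometry yields a 66.8 kcal/mol barrier in electronic energy above the complex of the two partners at ωB97M-V/def2-TZVP//B3LYP-D3(BJ)/def2-SVP in the gas phase. For the height, the blind forecast of 40.0 kcal/mol for the barrier in electronic energy above the complex of the two partners at B3LYP-D3(BJ)/def2-SVP in the gas phase came out 17.8 kcal/mol too low.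

How do the three bonds stand relative to each other at the top? O8-H8 and N9-H8 are about equally far along at the transition state, and at the transition state, N9-H8 is further along than N4-O8. So the forecaster's picture of a saddle point with the nitrogen-oxygen bond ahead of the hydrogen shift does not hold. Regarding the position of the saddle point: the blind forecast that the transition state would be late holds: judged by how far the bond changes have come, the transition state is late.

Past the top, keep watching what is left of the contact between O8 and H8, and how close O8 has come to N4. 51% into the stretch of the path in which the bonds change, the electronic energy at B3LYP-D3(BJ)/def2-SVP in the gas phase stands at 53.6 kcal/mol above the complex of the two partners; N9-H8 is 1.05 Å long (bond order 0.79), N4-O8 is 1.96 Å long (0.63), O8-H8 is 1.83 Å long (0.10).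

As to sequence along the whole path, the blind forecast that N4-O8 would change before N9-H8 along the path has the numbers leaning against it: they put N9-H8 ahead, though not by enough on every measure for a firm call. The forecast that the path would run in one stage holds: the path has a single stage.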